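`COC[CH2:1][OH:5].C1CC1[N:9]=[CH2:8]`

Study notes, one step. C1 carries the hydroxyl oxygen O5 with H5 on it, the hydrogen H1 and a methoxymethyl group. C8 is a methylene end double-bonded to N9, and N9 carries a cyclopropyl group. The step as drawn: `COC[CH2:1][OH:5].C1CC1[N:9]=[CH2:8]>>COC[CH:1]=[O:5].C1CC1[NH:9][CH3:8]`.

The step drawn here, read from left to right, is an uncatalysed transfer of two hydrogens from an alcohol to an imine.

Reading the drawing: H1-C1 and O5-H5 break, H1-C8 and H5-N9 form. C1-O5 rises to a double bond and C8-N9 drops to a single bond.

The forecaster reasoned that the two transfers had to be synchronised. It thought that a ring with two partly bonded hydrogens and no stabilised charge separation would add to the barrier. The unhindered carbon C8 should take H1 readily, so the forecaster expected a barrier somewhat below the worst cases of this kind. For the overall energy, the forecaster reasoned that the C8-N9 pi bond given up was weaker than the C1-O5 pi bond created. The forecaster concluded that the step should run moderately downhill.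

For everything below, energies are given in electronic energy at ωB97M-V/def2-TZVP//B3LYP-D3(BJ)/def2-SVP in the gas phase and a barrier is counted from the separated molecules, unless something else is named. The saddle point sits at a 31.9 kcal/mol barrier above the separated molecules, in electronic energy at ωB97M-V/def2-TZVP//B3LYP-D3(BJ)/def2-SVP in the gas phase.

The blind forecast of 39.0 kcal/mol for the barrier in electronic energy above the separated molecules at ωB97M-V/def2-TZVP//B3LYP-D3(BJ)/def2-SVP in the gas phase proved 7.1 kcal/mol too high.

Now the kinds of energy, one at a time. Zero-point energy brings in a 29.8 kcal/mol barrier above the separated molecules, in electronic energy with zero-point energy at ωB97M-V/def2-TZVP//B3LYP-D3(BJ)/def2-SVP in the gas phase. Enthalpy stands at a 29.2 kcal/mol barrier above the separated molecules, in enthalpy at ωB97M-V/def2-TZVP//B3LYP-D3(BJ)/def2-SVP in the gas phase. Free energy stands at a 41.2 kcal/mol barrier above the separated molecules, in free energy (harmonic, 1 atm) at ωB97M-V/def2-TZVP//B3LYP-D3(BJ)/def2-SVP in the gas phase.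

The treatment of low modes after Grimme gives each vibration an entropy between that of a harmonic oscillator and that of a free rotor, closer to the rotor the softer the vibration, while zero-point energy and enthalpy stay harmonic. This treatment gives a 42.5 kcal/mol barrier above the separated molecules, in free energy (low modes after Grimme, 1 atm) at ωB97M-V/def2-TZVP//B3LYP-D3(BJ)/def2-SVP in the gas phase.

The standard state comes next. The harmonic treatment gives a 39.3 kcal/mol barrier above the separated molecules, in free energy (harmonic, 1 M) at ωB97M-V/def2-TZVP//B3LYP-D3(BJ)/def2-SVP in the gas phase. The low-mode treatment gives a 40.6 kcal/mol barrier above the separated molecules, in free energy (low modes after Grimme, 1 M) at ωB97M-V/def2-TZVP//B3LYP-D3(BJ)/def2-SVP in the gas phase.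

Now the same geometries at other levels. The barrier in electronic energy above the separated molecules in the gas phase, always with the saddle point and the minima on both sides as optimised at B3LYP-D3(BJ)/def2-SVP, comes to 21.4 kcal/mol at B3LYP-D3(BJ)/def2-SVP, 29.4 kcal/mol at B3LYP/6-31G(d), 23.5 kcal/mol at B3LYP-D3(BJ)/6-31G(d), 32.4 kcal/mol at M06-2X/6-311+G(d,p) and 31.9 kcal/mol at ωB97M-V/def2-TZVP. Against the geometry's own level, going from B3LYP-D3(BJ)/def2-SVP to B3LYP/6-31G(d)//B3LYP-D3(BJ)/def2-SVP, in electronic energy in the gas phase, raises the barrier, counted from the separated molecules, by 8.0 kcal/mol. Likewise, going from B3LYP-D3(BJ)/def2-SVP to B3LYP-D3(BJ)/6-31G(d)//B3LYP-D3(BJ)/def2-SVP, in electronic energy in the gas phase, raises the barrier, counted from the separated molecules, by 2.1 kcal/mol. For the third comparison, going from B3LYP-D3(BJ)/def2-SVP to M06-2X/6-311+G(d,p)//B3LYP-D3(BJ)/def2-SVP, in electronic energy in the gas phase, raises the barrier, counted from the separated molecules, by 11.0 kcal/mol.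

Four continuum media close this part. At B3LYP-D3(BJ)/def2-SVP, in electronic energy, a conductor-like polarizable continuum model of acetonitrile in place of the gas phase moves the barrier, counted from the separated molecules, by 0.6 kcal/mol: the two values count as about the same. Next, at B3LYP-D3(BJ)/def2-SVP, in electronic energy, the SMD (solvation model based on density) continuum model of acetonitrile in place of the gas phase moves the barrier, counted from the separated molecules, by 0.3 kcal/mol: the two values count as about the same. Then, at B3LYP-D3(BJ)/def2-SVP, in electronic energy, a conductor-like polarizable continuum model of toluene in place of the gas phase moves the barrier, counted from the separated molecules, by 0.4 kcal/mol: the two values count as about the same. Finally, at B3LYP-D3(BJ)/def2-SVP, in electronic energy, the SMD (solvation model based on density) continuum model of toluene in place of the gas phase moves the barrier, counted from the separated molecules, by 0.3 kcal/mol: the two values count as about the same.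

That brings me to where the step leads. The path carries a reaction energy of 0.0 kcal/mol between the minima at the two ends of the path, in electronic energy at ωB97M-V/def2-TZVP//B3LYP-D3(BJ)/def2-SVP in the gas phase. It also carries a reaction energy of 0.7 kcal/mol between the minima at the two ends of the path, in electronic energy at B3LYP-D3(BJ)/def2-SVP in the gas phase. The step has a reaction energy of -2.9 kcal/mol between the separate, relaxed molecules of the two sides, in electronic energy at ωB97M-V/def2-TZVP//B3LYP-D3(BJ)/def2-SVP in the gas phase.

The blind forecast of -7.0 kcal/mol for the reaction energy in electronic energy between the separate, relaxed molecules of the two sides at ωB97M-V/def2-TZVP//B3LYP-D3(BJ)/def2-SVP in the gas phase proved 4.1 kcal/mol too low.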